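`C[C:5](C)=[O+:1][O-:6].Fc1ccccc1C[OH:9]`

Two methyl groups sit on C5 of the carbonyl oxide `C[C:5](C)=[O+:1][O-:6]`, and a methylene carbon sits on O9 of the alcohol `Fc1ccccc1C[OH:9]`, joining that oxygen to a benzene ring. The product side holds one molecule, `C[C:5](C)([O:1][OH:6])[O:9]Cc1ccccc1F`. The step drawn here, read from left to right, is an addition of the O-H bond of a single water or alcohol molecule across a carbonyl oxide, computed in the gas phase.

In the carbonyl oxide, C5 is doubly bonded to O1, which bears a formal positive charge, and O1 is singly bonded to O6, which bears a formal negative charge. In the alcohol, O9 carries H9, and the ring bears a fluorine atom on the carbon next to the one that holds the methylene group. The product is a hydroperoxide and an ether at one carbon: C5 bears O1 and O9 beside its methyl groups, O1 and O6 form a peroxide link, and O6 ends in H9. O9 stands between C5 and the methylene carbon. The formal charges on O1 and O6 are gone. Two bonds are new, C5-O9 and O6-H9. One bond is gone, O9-H9, as H9 passes from O9 to O6. C5-O1 drops to a single bond.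

The two levels differ in how the energy is computed, not in the structures: the geometries are those of B3LYP-D3(BJ)/def2-SVP; all energies are electronic energies in the gas phase; reaction energies are differences between the separate, relaxed molecules of the two sides. At B3LYP-D3(BJ)/def2-SVP this step's reaction energy is -44.7 kcal/mol; at B3LYP-D3(BJ)/def2-TZVP it is -36.8 kcal/mol: a shift of +7.9 kcal/mol. Within the class, over 95 counted steps, the median shift is +8.8 kcal/mol, with eight of ten between +6.6 kcal/mol and +10.3 kcal/mol; this step, one of those counted, lies inside that span. Given a further step of the class, add 8.8 kcal/mol to its reaction energy at B3LYP-D3(BJ)/def2-SVP to estimate the one at B3LYP-D3(BJ)/def2-TZVP, usually to within 2.2 kcal/mol, as far as that span reaches from the median; it is the shift's spread that the margin measures: how near either level comes to the true value is another matter. On this step: -44.7 kcal/mol plus 8.8 kcal/mol gives -35.9 kcal/mol; the calculation at B3LYP-D3(BJ)/def2-TZVP has -36.8 kcal/mol; the difference, 0.9 kcal/mol, is inside the margin.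

How often such an estimate holds was counted on some computed cases of the class; for further cases it may hold less often.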